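`[H]/N=[C:9]([O:4]C)/[C:6](C)=[CH:8]/C`

Bonds to make and break, C8-O4 and O4-C9, in this reaction: `[H]/N=[C:9]([O:4]C)/[C:6](C)=[CH:8]/C>>C[O:4][CH:8](C)[C:6](C)=[C:9]=N`. The steps classed with this one are steps that start from one molecule, taken from two public data sets and computed anew; they share one pattern of bonds with it: a carbon-oxygen bond forms, a carbon-oxygen bond breaks, a carbon-carbon single bond becomes a double bond and a carbon-carbon double bond becomes a single bond. In the steps of one class the same bonds change and the same ones share an atom; the members have at most 10 non-hydrogen atoms.

The reactant is an open-chain methyl imidate with one carbon-carbon double bond. C9 is the imidate carbon: it carries the imine nitrogen, which bears one hydrogen, the methoxy oxygen O4, and C6. C6 carries a methyl group and is double-bonded to C8. C8 bears one hydrogen and a methyl group, and it has no oxygen on it. The three carbons C9, C6 and C8 make a chain, with O4 on one end of it and the other end free of any heteroatom. C8-O4 forms and O4-C9 breaks, which places the methoxy group on C8. C8-C6 drops to a single bond and C6-C9 rises to a double bond. At the saddle point the reacting atoms O4, C9, C6 and C8 make a ring of four atoms. The product is a ketenimine: C9 now bears two double bonds, one to C6 and one to the nitrogen, and no oxygen, while C8 is a saturated carbon bearing the methoxy group, a methyl group and one hydrogen.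

The two barriers told here count from the minimum at the reactant end of the path; in this class one molecule passes through the saddle point; all at B3LYP-D3(BJ)/def2-SVP in the gas phase, the geometries and harmonic frequencies too. The zero-point energy is the vibrational energy left at absolute zero; the saddle point's share less the starting point's is added to the electronic barrier. This step's barrier is 68.9 kcal/mol in electronic energy and 65.7 kcal/mol with zero-point energy: a correction of -3.2 kcal/mol. 284 steps of the class are counted: their median correction is -2.5 kcal/mol, and four of five run from -3.2 kcal/mol to -1.6 kcal/mol; this step's correction lies at the lower end of that range. A margin of 0.9 kcal/mol around the electronic barrier less 2.5 kcal/mol took in at least four in five of these steps: keep it for a further step. Applied here the rule yields 66.4 kcal/mol, the calculation 65.7 kcal/mol; that leaves 0.7 kcal/mol, which is inside the margin.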